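Study notes on the step drawn as `[CH2:8]=[S+:9][O-:7].O=C(c1ccco1)[CH:1]=[CH2:4]>>O=C(c1ccco1)[C@@H:1]1[CH2:8][S:9][O:7][CH2:4]1`.

The forecaster pictured the sulfine as a three-atom dipole with C8 and O7 at its ends. It reasoned that the vinyl group of the furyl ketone would be the two-atom partner. The forecaster argued that the negative charge would sit largely on O7 and that C8 would be the electrophilic end. On the alkene it expected C4 to be the electrophilic carbon. It expected C1 to become enolate-like once electrons were pushed onto the carbonyl oxygen. The forecaster concluded that O7-C4 should be well advanced at the transition state and that C8-C1 should lag. It reasoned that C8-C1 should trail because C1 would be the substituted carbon and C8 would be the less nucleophilic end. The forecaster expected C8-C1 to be clearly longer than O7-C4 at the saddle point. The forecaster judged sulfines to be rather reactive dipoles and judged this alkene to be a good partner. It reasoned that this pairing should lower the barrier somewhat against an unactivated alkene. It expected the transition state to be central, with the geometry about midway.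

Now the calculation, starting again from the drawing.

As drawn, from left to right, this step is a 1,3-dipolar cycloaddition of a sulfine (a thiocarbonyl oxide) to an alkene.

Partner A is `[CH2:8]=[S+:9][O-:7]`, which bears O7, C8 and S9, and partner B is `[CH2:4]=[CH:1]C(=O)c1ccco1`, which bears C1 and C4.

On the left, C8 is a methylene carbon double-bonded to S9, and S9 carries O7. On the right, C1 bears the furyl ketone and is double-bonded to the terminal methylene carbon C4. Two bonds form, C8-C1 and O7-C4. C8-S9 drops to a single bond, and C1-C4 drops to a single bond. S9 stays between C8 and O7, so the product ring holds C1, C8, S9, O7 and C4: five atoms.

The path runs in one stage. The transition state is exo, with the ketone's carbonyl group s-cis to the C1-C4 double bond, and its reacting atoms form a ring of five atoms. The motion across the saddle point appears as a single imaginary frequency of 437i cm-1. In that motion, of the stretching of the two forming bonds in the imaginary mode, C8-C1 makes up 53%, and of the stretching of the two forming bonds in the imaginary mode, O7-C4 makes up 47%.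

How stretched are the new bonds at the saddle point? The optimised structure has a C8-C1 distance of 2.37 Å at the transition state. The forecast of 2.48 Å for C8-C1 is 0.11 Å longer than the calculated value and counts as a hit. Across the other new bond it has an O7-C4 distance of 1.99 Å. The forecast of 2.05 Å for O7-C4 is 0.06 Å longer than the calculated value and counts as a hit. For comparison, the product side of the path has a C8-C1 distance of 1.55 Å at the product end of the path and an O7-C4 distance of 1.42 Å.

How far have the bonds come electronically? By bond order is meant the Wiberg bond order in the IAO basis, by charge the IAO charge, at B3LYP-D3(BJ)/def2-SVP. The new bonds carry a bond order of 0.31 for C8-C1 at the transition state and a bond order of 0.42 for O7-C4. Inside the partners sit a bond order of 1.42 for C8-S9, a bond order of 1.44 for C1-C4 and a bond order of 1.12 for S9-O7. C8-C1 has made 32% of its change in bond order, and O7-C4 has made 42% of its change in bond order. On average the two forming bonds stand at 37% of their change in bond order. The blind forecast that the transition state would be central does not hold: the saddle point is early.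

Next the frontier orbitals. Partner A has the HOMO of partner A at -7.3 eV at B3LYP-D3(BJ)/def2-SVP and the LUMO of partner A at -2.3 eV at B3LYP-D3(BJ)/def2-SVP. Partner B has the HOMO of partner B at -6.8 eV at B3LYP-D3(BJ)/def2-SVP and the LUMO of partner B at -2.1 eV at B3LYP-D3(BJ)/def2-SVP. The gap from the HOMO of partner A to the LUMO of partner B at B3LYP-D3(BJ)/def2-SVP, 5.1 eV, is larger than the gap from the HOMO of partner B to the LUMO of partner A at B3LYP-D3(BJ)/def2-SVP, 4.5 eV.

Now the energies. Barriers are counted from the complex of the two partners; unless something else is named they are given in electronic energy, in the gas phase, at ωB97X-D/def2-TZVP//B3LYP-D3(BJ)/def2-SVP. Over the whole step the calculation gives a -26.6 kcal/mol reaction energy in electronic energy between the minima at the two ends of the path at ωB97X-D/def2-TZVP//B3LYP-D3(BJ)/def2-SVP in the gas phase.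

What does it cost to bend the partners into shape? The electronic distortion energy of partner A at B3LYP-D3(BJ)/def2-SVP in the gas phase, 11.9 kcal/mol, is larger than that of partner B, 7.7 kcal/mol.

Next, the continuum models. Going from the gas phase to a conductor-like polarizable continuum model of acetonitrile at B3LYP-D3(BJ)/def2-SVP, in electronic energy, raises the barrier, counted from the separated molecules, by 2.3 kcal/mol, and going from the gas phase to the SMD (solvation model based on density) continuum model of acetonitrile at B3LYP-D3(BJ)/def2-SVP, in electronic energy, moves the barrier, counted from the separated molecules, by 0.9 kcal/mol, which counts as about the same. Going from the gas phase to a conductor-like polarizable continuum model of toluene at B3LYP-D3(BJ)/def2-SVP, in electronic energy, raises the barrier, counted from the separated molecules, by 1.2 kcal/mol, and going from the gas phase to the SMD (solvation model based on density) continuum model of toluene at B3LYP-D3(BJ)/def2-SVP, in electronic energy, moves the barrier, counted from the separated molecules, by 0.4 kcal/mol, which counts as about the same.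

Back in the gas phase, how high is the climb from the complex across the levels? With the saddle point and the minima on both sides kept as optimised at B3LYP-D3(BJ)/def2-SVP, the barrier in electronic energy above the complex of the two partners in the gas phase comes to 15.5 kcal/mol at B3LYP-D3(BJ)/def2-SVP, 15.5 kcal/mol at M06-2X/6-31G(d), 22.4 kcal/mol at ωB97M-V/def2-TZVP, 19.8 kcal/mol at ωB97X-D/6-311+G(d,p) and 24.4 kcal/mol at ωB97X-D/def2-TZVP. The blind forecast of 13.5 kcal/mol for the barrier in electronic energy above the complex of the two partners at ωB97X-D/def2-TZVP//B3LYP-D3(BJ)/def2-SVP in the gas phase lies 10.9 kcal/mol under the calculated value.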